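What has to be known before any number is believed? To begin with, which atoms take part. At the saddle point the reacting atoms form a ring of four carbons, while the forming bond also closes a ring of three atoms through a spectator nitrogen, and the drawn structures tell where each lies. The starting compound `O[c:9]1[cH:5][nH][c:7](O)[c:4]1O` is a ring of four carbons and one nitrogen, with a hydroxyl group on each of C9, C4 and C7 and a lone hydrogen on C5. With labels the step reads `O[c:9]1[c:4](O)[c:7](O)[nH][cH:5]1>>O[C:9]1=[C:4](O)[C@:7]2(O)N[C@H:5]12`. C7 and C5 are the two carbons that flank the nitrogen. In the product `O[C:9]1=[C:4](O)[C@:7]2(O)N[C@H:5]12` they are bonded to each other, so C7-C5 forms as a new bond across the ring. The nitrogen then bridges two carbons that are themselves joined, and C7, C4, C9 and C5 close a ring of four carbons beside it. Inside that four-membered ring C4-C9 is drawn as a double bond, while C7-C4 and C9-C5 are drawn as single bonds.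

How high is the climb to such a saddle point, and how much of the answer belongs to the method that gave it? A convention is needed before either question can be taken up: energies are given in electronic energy at B3LYP-D3(BJ)/def2-SVP in the gas phase, unless something else is named, and a barrier is counted from the minimum at the reactant end of the path. The saddle point and the minima on both sides of it were optimised at B3LYP-D3(BJ)/def2-SVP, and every other level is a single point on those geometries. For the climb the calculation gives a barrier of 86.9 kcal/mol in electronic energy above the minimum at the reactant end of the path at B3LYP-D3(BJ)/def2-SVP in the gas phase. Where does the product end lie? The calculation gives a reaction energy in electronic energy between the minima at the two ends of the path at B3LYP-D3(BJ)/def2-SVP in the gas phase that comes to 68.6 kcal/mol.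

What does the dispersion term contribute to that barrier? Taking it away leaves a barrier of 86.5 kcal/mol in electronic energy above the minimum at the reactant end of the path at B3LYP/def2-SVP//B3LYP-D3(BJ)/def2-SVP in the gas phase. By the calculation, at B3LYP-D3(BJ)/def2-SVP, in electronic energy, the D3(BJ) dispersion term moves the barrier, counted from the minimum at the reactant end of the path, by 0.4 kcal/mol, which counts as about the same. For the product end, this level gives a reaction energy in electronic energy between the minima at the two ends of the path at B3LYP/def2-SVP//B3LYP-D3(BJ)/def2-SVP in the gas phase that comes to 67.9 kcal/mol.

What happens on going to the next level by name? The calculation then gives a barrier of 86.3 kcal/mol in electronic energy above the minimum at the reactant end of the path at M06-2X/def2-TZVP//B3LYP-D3(BJ)/def2-SVP in the gas phase. As for the shift, set against B3LYP-D3(BJ)/def2-SVP, M06-2X/def2-TZVP//B3LYP-D3(BJ)/def2-SVP moves the barrier, counted from the minimum at the reactant end of the path, by 0.7 kcal/mol, which counts as about the same, both in electronic energy in the gas phase. Beside it stands a reaction energy in electronic energy between the minima at the two ends of the path at M06-2X/def2-TZVP//B3LYP-D3(BJ)/def2-SVP in the gas phase that comes to 62.9 kcal/mol.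

One level remains to be asked. How does the product end come out there? The calculation gives a reaction energy in electronic energy between the minima at the two ends of the path at ωB97M-V/def2-TZVP//B3LYP-D3(BJ)/def2-SVP in the gas phase that comes to 61.9 kcal/mol. And the barrier? Here the calculation gives a barrier of 84.5 kcal/mol in electronic energy above the minimum at the reactant end of the path at ωB97M-V/def2-TZVP//B3LYP-D3(BJ)/def2-SVP in the gas phase. As for the shift, set against B3LYP-D3(BJ)/def2-SVP, ωB97M-V/def2-TZVP//B3LYP-D3(BJ)/def2-SVP lowers the barrier, counted from the minimum at the reactant end of the path, by 2.5 kcal/mol, both in electronic energy in the gas phase.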